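In `COC(C)=[C:8]=[O:2].C[C:4](F)=[C:6]=O>>CO/C(C)=[C:8]1/[O:2][C:6](=O)[C@@:4]1(C)F` two bonds have to be made: C4-C8 forms and C6-O2 forms. C4-C6 drops to a single bond and C8-O2 drops to a single bond, and both of these pairs of atoms stay joined.

Which molecule brings which atoms? `COC(C)=[C:8]=[O:2]` is a ketene: C8 is doubly bonded to O2 on one side and, on the other, doubly bonded to a carbon that bears a methoxy group and a methyl group. `C[C:4](F)=[C:6]=O` is a ketene too: C6 is its central carbon, doubly bonded to C4 and to an unlabelled oxygen, and C4 bears a methyl group and a fluorine atom.

What does each molecule give up? Each gives up one of its two adjacent double bonds. The first molecule retains the double bond from C8 to the carbon with the methoxy group. The second retains the double bond from C6 to the unlabelled oxygen.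

What do the new bonds close? C8 and O2 are neighbours in one molecule, and C4 and C6 are neighbours in the other. Joining C4 to C8 and O2 to C6 therefore closes a ring. In `CO/C(C)=[C:8]1/[O:2][C:6](=O)[C@@:4]1(C)F` the ring reads C8, O2, C6, C4 and back to C8, and it has four members.

What does the ring carry? C6 bears the unlabelled oxygen as a carbonyl group and is bonded to O2, which places an ester linkage inside the ring. C4 now has four single bonds, to C6, C8, the methyl group and the fluorine atom, and it is drawn with a defined configuration. C8 carries the double bond that leads out of the ring to the carbon with the methoxy and methyl groups. All three structures are drawn without formal charges.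

No structure was relaxed in a solvent: each number there rests on single points at the gas-phase geometries and is set against the gas phase; energies are electronic, at B3LYP-D3(BJ)/def2-SVP, the barrier counted from the complex of the two partners; 0.5 kcal/mol or less counts as about the same.

The calculation finds a barrier of 14.6 kcal/mol in the gas phase for this step.

For acetonitrile, the conductor-like model lowers the barrier by 1.9 kcal/mol; SMD lowers it by 1.8 kcal/mol.

For toluene, the conductor-like model lowers the barrier by 1.0 kcal/mol; SMD lowers it by 0.8 kcal/mol.

In the conductor-like model the barrier comes out 0.9 kcal/mol lower in acetonitrile than in toluene.

Charges are IAO charges.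

The labelled atoms as drawn are C4, C6, C8 and O2: at them C4-C8 forms, C6-O2 forms, C4-C6 drops to a single bond and C8-O2 drops to a single bond.

Signs aside, the labelled atoms bear 0.25 e more charge at the transition state than at the reactant end of the path.

In every 100 of the 2,962 steps computed alike whose labelled atoms bear over 0.10 e more charge, signs aside, at the transition state, acetonitrile in the conductor-like model lowers the barrier in 71, raises it in 9 and leaves it about the same in 20: this step belongs to the 71 with the lower barrier; in SMD acetonitrile lowers this step's barrier.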